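Question: follow the addition of `[CH2:5]=[CH:2][OH:1]` to `[CH2:4]=[CH:8]N`, giving `CC(N)CC=O`, along its reaction path, and say where the transition state lies, in what sequence the bonds change and how high the barrier is.

Answer. Two bonds have to be made and one has to be broken. C4-H1 forms, C8-C5 forms, and O1-H1 breaks. The labels are those of the labelled reaction, `N[CH:8]=[CH2:4].[OH:1][CH:2]=[CH2:5]>>N[CH:8]([CH2:5][CH:2]=[O:1])[CH3:4]`. In the hydroxy partner, `[OH:1][CH:2]=[CH2:5]`, the hydrogen H1 stands on O1, O1 is bonded to C2, and C2 carries a double bond to the methylene end C5. In the amino partner, `N[CH:8]=[CH2:4]`, the carbon C8 bears the amino group and is doubly bonded to the methylene end C4.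

Three further bonds go along with these. C2-O1 rises to a double bond, which gives the aldehyde group of the product. C5-C2 drops to a single bond. C8-C4 drops to a single bond, and C4 ends as a methyl group. The reacting atoms O1, C2, C5, C8, C4 and H1 form a ring of six atoms in the transition state, so the hydrogen can pass from oxygen to carbon while the two carbon ends meet.

The drawn structures leave three things open. Does the carbon-carbon bond change along with the hydrogen transfer, or apart from it? Where on the path does the transition state lie? How high is the barrier?

Two conventions are needed for the walk along the path. On the energies, what follows is electronic energy at B3LYP-D3(BJ)/def2-SVP in the gas phase wherever nothing else is named, with each barrier counted from the complex of the two partners. On the bonds, the bond orders are of Wiberg's kind, in the IAO basis and the charges are IAO charges.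

Start at the reactant end and look at H1, at its distances to O1 and to C4, and at the gap from C8 to C5. The calculation gives that at 2% of the stretch of the path in which the bonds change the electronic energy at B3LYP-D3(BJ)/def2-SVP in the gas phase is 8.7 kcal/mol above the complex of the two partners, with C4-H1 at 1.82 Å (bond order 0.10), C8-C5 at 2.80 Å (0.03), O1-H1 at 0.99 Å (0.75).

Where does the top of the path come? The calculation gives that the transition state lies at 27% of the stretch of the path in which the bonds change. The thing to look at there is again H1 between its two neighbours, set against the distance of the two carbon ends, and at 26% of the stretch of the path in which the bonds change the electronic energy at B3LYP-D3(BJ)/def2-SVP in the gas phase is 21.2 kcal/mol above the complex of the two partners, with C4-H1 at 1.30 Å (bond order 0.52), C8-C5 at 2.66 Å (0.17), O1-H1 at 1.32 Å (0.36).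

How high is this top? For the path itself the calculation gives a barrier of 21.3 kcal/mol in electronic energy above the complex of the two partners at B3LYP-D3(BJ)/def2-SVP in the gas phase. On the same geometries the second level gives a barrier of 27.0 kcal/mol in electronic energy above the complex of the two partners at ωB97M-V/def2-TZVP//B3LYP-D3(BJ)/def2-SVP in the gas phase.

Now the sequence of the bond changes. For the bond that breaks, the calculation gives that along the path O1-H1 changes before C8-C5. For the two bonds that form, along the path C8-C5 lags behind C4-H1. Is there a resting place between these changes? The calculation gives that the path runs in one stage.

What remains is the product end. The things to look at there are the carbon-carbon distance, the methyl hydrogen on C4 and the separation of H1 from the carbonyl oxygen O1. The calculation gives that at 100% of the stretch of the path in which the bonds change the electronic energy at B3LYP-D3(BJ)/def2-SVP in the gas phase is -12.3 kcal/mol above the complex of the two partners, with C4-H1 at 1.10 Å (bond order 0.93), C8-C5 at 1.71 Å (0.87), O1-H1 at 2.05 Å (0.02).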